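Look at the reaction as drawn, class: `c1csc(/[CH:5]=[CH:1]/[CH:8]=[CH2:2])c1.C/[CH:4]=[CH:3]\C=O>>C[C@@H:4]1[CH2:2][CH:8]=[CH:1][C@@H:5](c2cccs2)[C@@H:3]1C=O`. Start with the atoms that react. C5 carries a thiophene ring, and C2 is a methylene end. Between them stand C1 and C8, which carry hydrogen alone. On the other partner, C4 carries a methyl group and C3 carries a formyl group. As drawn, from left to right, this step is a Diels-Alder reaction. C2-C4 forms and C5-C3 forms. C8-C1 rises to a double bond, C2-C8 drops to a single bond, C1-C5 drops to a single bond, and C4-C3 drops to a single bond. The saddle point in question is exo, with the formyl group s-cis to the reacting C4-C3 double bond, and its reacting atoms form a ring of six atoms.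

How high is the barrier of this saddle point? Counted from where? And what happens to the number when you change the level or the medium?

Fix the convention before any energy: the level is ωB97M-V/def2-TZVP//B3LYP-D3(BJ)/def2-SVP in the gas phase, the energies are given in electronic energy and a barrier is counted from the separated molecules, unless something else is named. For this step the calculation gives a barrier of 18.0 kcal/mol in electronic energy above the separated molecules at ωB97M-V/def2-TZVP//B3LYP-D3(BJ)/def2-SVP in the gas phase. Now take the complex that the two partners form as your starting point. From there the same saddle point has a barrier of 20.0 kcal/mol in electronic energy above the complex of the two partners at ωB97M-V/def2-TZVP//B3LYP-D3(BJ)/def2-SVP in the gas phase.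

How far apart do the two zeros lie at the level of the geometry? Counted from the complex of the two partners the barrier in electronic energy at B3LYP-D3(BJ)/def2-SVP in the gas phase is 3.9 kcal/mol higher than counted from the separated molecules. Keep basis-set superposition in mind: with a double-zeta basis, partners that sit close use each other's basis functions, so the complex and the saddle point both come out a few kcal/mol too low relative to the separated molecules.

Now keep the structures and change the method. What does each level give? One set of structures, the saddle point and the minima on both sides as optimised at B3LYP-D3(BJ)/def2-SVP, gives a barrier in electronic energy above the separated molecules in the gas phase of 10.9 kcal/mol at B3LYP-D3(BJ)/def2-SVP, 13.7 kcal/mol at M06-2X/6-31G(d), 16.8 kcal/mol at M06-2X/def2-TZVP, 9.3 kcal/mol at PBE0-D3(BJ)/def2-SVP and 18.0 kcal/mol at ωB97M-V/def2-TZVP. You can take the shifts one at a time. First, from B3LYP-D3(BJ)/def2-SVP to M06-2X/6-31G(d)//B3LYP-D3(BJ)/def2-SVP the barrier, counted from the separated molecules, rises by 2.8 kcal/mol; both barriers are in electronic energy in the gas phase. Then, from B3LYP-D3(BJ)/def2-SVP to M06-2X/def2-TZVP//B3LYP-D3(BJ)/def2-SVP the barrier, counted from the separated molecules, rises by 5.9 kcal/mol; both barriers are in electronic energy in the gas phase. And the last of the three: from B3LYP-D3(BJ)/def2-SVP to PBE0-D3(BJ)/def2-SVP//B3LYP-D3(BJ)/def2-SVP the barrier, counted from the separated molecules, falls by 1.6 kcal/mol; both barriers are in electronic energy in the gas phase.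

What about the medium? You have two solvents here, each in two models. Begin with the one solvent: at B3LYP-D3(BJ)/def2-SVP, in electronic energy, a conductor-like polarizable continuum model of toluene in place of the gas phase moves the barrier, counted from the separated molecules, by 0.5 kcal/mol: the two values count as about the same. Its other model brings this: at B3LYP-D3(BJ)/def2-SVP, in electronic energy, the SMD (solvation model based on density) continuum model of toluene in place of the gas phase moves the barrier, counted from the separated molecules, by 1.0 kcal/mol: the two values count as about the same. Turn to the second solvent: at B3LYP-D3(BJ)/def2-SVP, in electronic energy, a conductor-like polarizable continuum model of acetonitrile in place of the gas phase moves the barrier, counted from the separated molecules, by 0.8 kcal/mol: the two values count as about the same. And in its other model, at B3LYP-D3(BJ)/def2-SVP, in electronic energy, the SMD (solvation model based on density) continuum model of acetonitrile in place of the gas phase raises the barrier, counted from the separated molecules, by 1.1 kcal/mol.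

Where does the step lead? The path ends with a reaction energy that comes to -31.7 kcal/mol in electronic energy between the minima at the two ends of the path at B3LYP-D3(BJ)/def2-SVP in the gas phase. The step also shows a reaction energy that comes to -38.9 kcal/mol in electronic energy between the minima at the two ends of the path at ωB97M-V/def2-TZVP//B3LYP-D3(BJ)/def2-SVP in the gas phase.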